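Question: how high is the barrier of the step below, and how far does its value differ from one level of theory to the next?

In `[CH2:6]=[S+:2][O-:3].C/[CH:9]=[CH:4]\c1ccncc1>>C[C@@H:9]1[O:3][S:2][CH2:6][C@@H:4]1c1ccncc1`, the methylene end C6 is bonded to S2, and S2 also carries O3, with a positive formal charge on S2 and a negative one on O3. On the alkene, C9 bears the methyl group and C4 bears the pyridine ring. C6-C4 and O3-C9 are the two new bonds. C6-S2 drops to a single bond, C4-C9 drops to a single bond, and a five-membered ring of C9, O3, S2, C6 and C4 closes in the product.

The step drawn here, read from left to right, is a 1,3-dipolar cycloaddition of a sulfine (a thiocarbonyl oxide) to an alkene.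

At the saddle point the reacting atoms form a ring of five atoms, and with the methyl group as the reference group its shape is exo. The saddle point and the minima on both sides were optimised at B3LYP-D3(BJ)/def2-SVP, and each other level is a single point on those geometries. Two things are open. How high does the saddle point stand above the separated molecules, and what is the reaction energy of the step? How far do these values differ at the other levels?

What follows is electronic energy at B3LYP-D3(BJ)/def2-SVP in the gas phase wherever nothing else is named, with each barrier counted from the separated molecules.

The calculation finds a barrier of 8.6 kcal/mol in electronic energy above the separated molecules at B3LYP-D3(BJ)/def2-SVP in the gas phase. For the step as a whole, the geometry's own level yields a -46.4 kcal/mol reaction energy in electronic energy between the separate, relaxed molecules of the two sides at B3LYP-D3(BJ)/def2-SVP in the gas phase.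

Which values come from the single point that keeps the basis set of the geometry? Here the saddle point stands at a barrier of 13.9 kcal/mol in electronic energy above the separated molecules at ωB97X-D/def2-SVP//B3LYP-D3(BJ)/def2-SVP in the gas phase. In electronic energy in the gas phase, the change from B3LYP-D3(BJ)/def2-SVP to ωB97X-D/def2-SVP//B3LYP-D3(BJ)/def2-SVP raises the barrier, counted from the separated molecules, by 5.3 kcal/mol. For the step as a whole, this single point yields a -52.0 kcal/mol reaction energy in electronic energy between the separate, relaxed molecules of the two sides at ωB97X-D/def2-SVP//B3LYP-D3(BJ)/def2-SVP in the gas phase.

And which values come from the single point that changes the basis set as well? The saddle point now stands at a barrier of 19.6 kcal/mol in electronic energy above the separated molecules at ωB97M-V/def2-TZVP//B3LYP-D3(BJ)/def2-SVP in the gas phase. In electronic energy in the gas phase, the change from B3LYP-D3(BJ)/def2-SVP to ωB97M-V/def2-TZVP//B3LYP-D3(BJ)/def2-SVP raises the barrier, counted from the separated molecules, by 11.0 kcal/mol. The two sides of the step are then separated by a -38.2 kcal/mol reaction energy in electronic energy between the separate, relaxed molecules of the two sides at ωB97M-V/def2-TZVP//B3LYP-D3(BJ)/def2-SVP in the gas phase.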